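Study note, starting from the drawing and the groups on the reacting atoms: `CC(=O)[N-:4][N+:3](C)=[CH2:6].N#CC[CH:2]=[CH2:7]>>CC(=O)[N:4]1[N:3](C)[CH2:6][CH2:7][C@@H:2]1CC#N`. The step drawn here, read from left to right, is a 1,3-dipolar cycloaddition of an azomethine imine to an alkene.

The azomethine imine `[CH2:6]=[N+:3](C)[N-:4]C(C)=O` has a three-atom chain of C6, N3 and N4 as its reacting unit. N4 carries the formal negative charge and an acetyl group, with the carbonyl carbon bonded straight to that nitrogen. N3 carries the formal positive charge and a methyl group, and it is double-bonded to C6. C6 is a bare methylene end: two hydrogens, no substituent. The alkene `[CH2:7]=[CH:2]CC#N` has its double bond between C2 and C7. C7 is the terminal methylene, with two hydrogens and nothing else. C2 has one hydrogen and a cyanomethyl group, so the cyano group is attached to a methylene carbon next to C2 and does not stand on C2 itself.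

The two ends of the chain meet the two alkene carbons. The new bond C6-C7 forms between the two methylene ends. The new bond N4-C2 joins the acetyl-bearing nitrogen to the substituted alkene carbon. C6-N3 drops to a single bond, and C7-C2 drops to a single bond. The drawn product `CC(=O)[N:4]1[C@@H:2](CC#N)[CH2:7][CH2:6][N:3]1C` has no formal charges on N3 and N4. What is new in it is a saturated five-membered ring of N4, N3, C6, C7 and C2, with two adjacent ring nitrogens. C2 is now a stereocentre, bearing N4, C7, the cyanomethyl group and a hydrogen.

Both barriers are electronic energies in the gas phase, counted from the separated molecules, on geometries from B3LYP-D3(BJ)/def2-SVP. From M06-2X/def2-TZVP to ωB97M-V/def2-TZVP this step's barrier goes from 9.1 kcal/mol to 9.0 kcal/mol: by -0.1 kcal/mol. That move has a median of -0.2 kcal/mol in its class (95 steps computed alike) and runs from -0.7 kcal/mol to +0.1 kcal/mol in eight of ten: this step lies inside that span. Between M06-2X/def2-TZVP and ωB97M-V/def2-TZVP the class's median move is small, -0.2 kcal/mol: on a next step of this class computed alike it is the allowance that counts: 0.5 kcal/mol around the barrier at M06-2X/def2-TZVP with the median added, as in eight of ten or more of these steps. On this step itself 9.1 kcal/mol with the median added gives 8.9 kcal/mol, 0.1 kcal/mol from the 9.0 kcal/mol at ωB97M-V/def2-TZVP: within that allowance; without the median added the miss is 0.1 kcal/mol; this step is itself among the 95 steps counted.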